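What does this ring turn into, and which of its bonds go? Start with the step as drawn: `C[C@@H:8]1[CH:7]=[C:9](OC(F)(F)F)[CH2:2][N:6]=[N:1]1>>C/[CH:8]=[CH:7]/[C:9](OC(F)(F)F)=[CH2:2].[N:6]#[N:1]`. The step drawn here, read from left to right, is a retro-Diels-Alder loss of dinitrogen from a 3,6-dihydropyridazine to a diene.

Look at what sits on and beside the reacting atoms. C8 carries a methyl group and one hydrogen, and it is a stereocentre. C2 is an unsubstituted methylene. Its ring neighbour C9 carries the trifluoromethoxy group, attached through oxygen. The left side is one molecule, a six-membered ring with two adjacent nitrogens. On the right side stand two molecules: the open-chain diene `C=C(/C=C/C)OC(F)(F)F` and dinitrogen `N#N`.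

Two bonds break, C8-N1 and C2-N6, and that cuts the nitrogen pair away from the carbon chain. No bond joins two atoms that were apart on the left side. What is new on the right lies in the drawn orders between atoms that stay bonded. N6-N1, a double bond in the ring, rises to a triple bond in dinitrogen. C7-C9 drops to a single bond, while C8-C7 rises to a double bond and C9-C2 rises to a double bond. C2 is now the methylene end of the diene. Across C8-C7 the methyl group and C9 stand trans to each other, and the stereocentre at C8 is gone.

Throughout this class one molecule becomes two; geometries, harmonic frequencies and energies are all computed at B3LYP-D3(BJ)/def2-SVP in the gas phase; each reaction energy is the difference between the separate, relaxed molecules of the two sides: what the product side has, less what the reactant side has; 298.15 K, every species an ideal gas at 1 atm. This step has an electronic reaction energy of -34.0 kcal/mol; in free energy it stands at -49.2 kcal/mol: a correction of -15.2 kcal/mol. By itself the entropy term is -12.9 kcal/mol: each of the two products has translation and rotation of its own, where the one reactant had a single share; the remaining -2.3 kcal/mol of the correction comes from zero-point energy and thermal enthalpy. Over 8,144 computed steps of every class in which one molecule becomes two (up to 24 non-hydrogen atoms), the corrections have their median at -15.1 kcal/mol; -17.1 kcal/mol to -13.3 kcal/mol holds four in five; a step of an unknown class can go by this: take 15.1 kcal/mol off its electronic reaction energy, give or take 2.0 kcal/mol. That margin comes from the steps counted, most of which lose a small molecule, and does not hold for every class: many steps that split a molecule take off about 18 kcal/mol. For the 345 steps counted in this class alone the correction has a median of -14.8 kcal/mol and spans -15.4 kcal/mol to -14.1 kcal/mol in four cases of five; the step told here stands inside that range. To estimate the reaction energy in free energy of a further step of this class, take 14.8 kcal/mol off its electronic reaction energy and allow 0.7 kcal/mol, as far as that range reaches from the median; it is the correction's spread that the margin measures: how accurate the reaction energy is at this level is another matter. On this step, by the count of molecules alone, -34.0 kcal/mol less 15.1 kcal/mol gives -49.1 kcal/mol, 0.1 kcal/mol from the computed -49.2 kcal/mol: inside the count's margin of 2.0 kcal/mol. By the class's rule the estimate is -34.0 kcal/mol less 14.8 kcal/mol, or -48.8 kcal/mol: a gap of 0.4 kcal/mol to the computed -49.2 kcal/mol, inside that rule's margin of 0.7 kcal/mol; of the two the rule by the count of molecules lands nearer.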